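`[CH:3]#[N+:5][CH2-:9].N#CC[CH:4]=[CH2:1]>>N#CC[C@H:4]1[CH:3]=[N:5][CH2:9][CH2:1]1`

`[CH:3]#[N+:5][CH2-:9].CO[CH:4]=[CH2:1]>>CO[C@@H:4]1[CH:3]=[N:5][CH2:9][CH2:1]1`

Each of the two reactions drawn here, read from left to right, is a 1,3-dipolar cycloaddition of a nitrile ylide to an alkene.

The single change between the two structures is on C4, an atom that gains a bond: the cyanomethyl member has a cyanomethyl group there, attached through its methylene carbon, and the methoxy member has a methoxy group, attached through oxygen. The rest of the drawing is shared. Same nitrile ylide in both: a three-atom chain C3, N5, C9, with a formal plus on N5 and a formal minus on C9. Its partner is an alkene with the double bond C4-C1, and C1 is the unsubstituted methylene end. In both reactions two bonds form, C3-C4 and C9-C1, and none breaks as drawn; C4-C1 drops to a single bond. Each product is a five-membered ring of one nitrogen and four carbons, with one carbon-nitrogen double bond. The varied group ends up on ring atom C4, bonded to the carbon of that double bond.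

A gap is called only where it is larger than 1.0 kcal/mol; electronic energy and the level B3LYP-D3(BJ)/def2-SVP apply to every barrier here; one set of geometries, from the gas phase, serves both media; either member's barrier starts from the separated molecules.

The cyanomethyl member's barrier stands at 2.4 kcal/mol and the methoxy member's at 8.9 kcal/mol in the gas phase, a gap of 6.5 kcal/mol with the cyanomethyl member as the lower.

For the cyanomethyl member the barrier in a conductor-like polarizable continuum model of acetonitrile is 5.4 kcal/mol, for the methoxy member it is 10.9 kcal/mol; the gap is 5.5 kcal/mol, and the lower barrier is the cyanomethyl member's.

Going from the gas phase to the conductor-like model of acetonitrile, the barrier of the cyanomethyl member moves by +3.0 kcal/mol, that of the methoxy member by +2.0 kcal/mol; the methoxy member's barrier less the cyanomethyl member's makes a gap of +6.5 kcal/mol before the change and of +5.5 kcal/mol after, a move of 1.0 kcal/mol.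

Among 84 counted pairs that 96 reactions of the class form, the median size of a barrier's move is 1.9 kcal/mol, that of a gap's move 0.5 kcal/mol; 1.0 kcal/mol or less is the move of eight gaps in ten; of the 57 pairs whose gap is called in the gas phase, the order in the conductor-like model of acetonitrile is the same in 51, the reverse in none and too close to call in 6; the class's count takes in this pair too.

If a further pair of this class is in question, take the gap in the gas phase as the estimate of the gap in the conductor-like model of acetonitrile, usually to within 1.0 kcal/mol; a single barrier is another matter: its median move, 1.9 kcal/mol, is at least twice the gap's, 0.5 kcal/mol; these numbers leave aside how near the continuum model comes to the truth.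

For this pair the gap's move is 1.0 kcal/mol: within the 1.0 kcal/mol that covers eight cases of ten; the pair's order holds: the cyanomethyl member has the lower barrier in the gas phase and in the conductor-like model of acetonitrile.

How often such an estimate holds was counted on some computed cases of the class; for further cases it may hold less often.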